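`CCOC(=O)[C:1]#[N+:8][O-:3].CN(C)[C:5]#[N:9]`

Two bonds have to be made, C1-N9 and O3-C5, and none has to be broken outright in the reaction `CCOC(=O)[C:1]#[N+:8][O-:3].CN(C)[C:5]#[N:9]>>CCOC(=O)[c:1]1[n:8][o:3][c:5](N(C)C)[n:9]1`. The step drawn here, read from left to right, is a 1,3-dipolar cycloaddition of a nitrile oxide to a cyano group. In the nitrile oxide `CCOC(=O)[C:1]#[N+:8][O-:3]`, C1 is triply bonded to N8, which carries the formal positive charge, and N8 is singly bonded to O3, which carries the formal negative charge. C1 also bears the ethyl ester group, attached through its carbonyl carbon. In the partner `CN(C)[C:5]#[N:9]`, C5 is triply bonded to N9 and bears a dimethylamino group, attached through the amino nitrogen. The new bonds pair the carbon end of the nitrile oxide with the nitrogen of the cyano group, and the oxygen end with its carbon. The product `CCOC(=O)[c:1]1[n:8][o:3][c:5](N(C)C)[n:9]1` contains a new five-membered ring of C1, N8, O3, C5 and N9, and neither formal charge remains. C1 now bears the ester group between N8 and N9, while C5 bears the dimethylamino group between O3 and N9. Electronic energies in the gas phase, barriers from the separated molecules; both levels on geometries from B3LYP-D3(BJ)/def2-SVP. This step's barrier reads 8.4 kcal/mol at B3LYP-D3(BJ)/def2-SVP and 11.5 kcal/mol at B3LYP-D3(BJ)/def2-TZVP, a move by +3.1 kcal/mol. The median move among 67 steps of its class computed alike is +2.6 kcal/mol; eight of ten are found in the span from +1.9 kcal/mol to +3.4 kcal/mol: this step lies inside that span. For a next step of this class computed alike, add the class's median to its barrier at B3LYP-D3(BJ)/def2-SVP and allow 0.8 kcal/mol either way for the barrier at B3LYP-D3(BJ)/def2-TZVP: no fewer than eight of ten counted steps lay within the allowance. With nothing added this step's barriers at B3LYP-D3(BJ)/def2-SVP and at B3LYP-D3(BJ)/def2-TZVP lie 3.1 kcal/mol apart; the class's median added gives a sum of 11.0 kcal/mol, 0.5 kcal/mol away: within the allowance. The 67 steps counted do not include this step.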